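`N#C[C:9]#[N+:8][O-:5].CC/[CH:6]=[CH:7]/[N+](=O)[O-]>>CC[C@@H:6]1[O:5][N:8]=[C:9](C#N)[C@H:7]1[N+](=O)[O-]`

`N#C[C:9]#[N+:8][O-:5].O=[N+]([O-])/[CH:7]=[CH:6]/C1CC1>>N#C[C:9]1=[N:8][O:5][C@H:6](C2CC2)[C@H:7]1[N+](=O)[O-]`

One class holds both reactions shown: taken from left to right as drawn, either one is a 1,3-dipolar cycloaddition of a nitrile oxide to an alkene.

The single change between the two drawings is the group on C6: an ethyl group in the ethyl member, a cyclopropyl group in the cyclopropyl member. On the left-hand side of each reaction stand two molecules. One is the same in both members, a nitrile oxide in which C9 carries a cyano group and is triply bonded to N8, with a positive formal charge on N8 and a negative one on O5, which is bonded to N8. The other is an alkene with the double bond C7-C6, a nitro group on C7 and the varied group on C6. On the right-hand side of each reaction stands one molecule, built on a five-membered ring of O5, N8, C9, C7 and C6. In both members, the right-hand side has two bonds that the left-hand side lacks: C9-C7 forms and O5-C6 forms. C7-C6 drops to a single bond, and C9-N8, triple on the left, is drawn double on the right; the formal charges on N8 and O5 are gone. Every connection drawn on the left-hand side is present on the right-hand side. The varied group sits directly on C6, an atom whose bonds change, on both sides of each reaction; on the right-hand side C6 is the ring carbon bonded to O5.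

The four reaction energies are electronic energies, computed at B3LYP-D3(BJ)/def2-SVP; the structures of reactants and products were optimised once, in the gas phase, and both media use them; one definition serves both members: right-hand side less left-hand side, taken between the separate, relaxed molecules of the two sides; lower means further towards the negative; at 1.0 kcal/mol or less apart, two reaction energies are too close to call.

The ethyl member has a reaction energy of -38.6 kcal/mol in the gas phase, the cyclopropyl member one of -36.5 kcal/mol, so that the ethyl member lies 2.1 kcal/mol lower.

In a conductor-like polarizable continuum model of toluene, -39.0 kcal/mol is computed as the reaction energy of the ethyl member, -36.6 kcal/mol as that of the cyclopropyl member; the two differ by 2.4 kcal/mol, with the ethyl member the lower.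

The difference, the cyclopropyl member's reaction energy less the ethyl member's, is what a formal exchange would cost or give: the cyclopropyl member's reaction forwards together with the ethyl member's backwards.

As the medium changes, the ethyl member's reaction energy shifts by -0.4 kcal/mol, the cyclopropyl member's by -0.1 kcal/mol; the difference reads +2.1 kcal/mol in the gas phase and +2.4 kcal/mol in the conductor-like model of toluene and so changes by 0.3 kcal/mol.

In this class, where 865 pairs of 961 reactions are counted, a pair's difference changes by a median of 0.3 kcal/mol, against 0.4 kcal/mol for a reaction energy alone, both as sizes; in eight pairs out of ten the change is 0.7 kcal/mol or less; 624 pairs can be ranked in the gas phase, and in the conductor-like model of toluene the ranking is unchanged in 589, reversed in none and lost, as too close, in 35; this pair was itself counted.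

In the case of one more pair from this class, the difference in the gas phase serves as the estimate in the conductor-like model of toluene, to within 0.7 kcal/mol eight times out of ten; in 589 of the 624 ranked pairs the lower member stays the same; for a single reaction energy the median shift is 0.4 kcal/mol, above the difference's 0.3 kcal/mol yet under two times that; the counts compare one setting with the other and give no verdict on the continuum model.

In this pair the difference changes by 0.3 kcal/mol, within the rule's 0.7 kcal/mol; and the ethyl member keeps the lower reaction energy from the gas phase to the conductor-like model of toluene.

How often such an estimate holds was counted on some computed cases of the class; for further cases it may hold less often.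

The gas-phase reaction energies are better taken from ωB97M-V/def2-TZVP, which on the same geometries gives -48.0 kcal/mol for the ethyl member and -46.4 kcal/mol for the cyclopropyl member.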